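Two bonds have to be made in `C[CH:7]=[N+:1]=[N-:4].C[C:9]#[C:5]C1OCCO1>>C[C@@H:7]1[N:1]=[N:4][C:9](C)=[C:5]1C1OCCO1`, C7-C5 and N4-C9, and no bond is drawn as cut outright. Take the left side atom by atom and trust nothing that is not drawn. C7 carries a methyl group and one hydrogen and is joined to N1 by a double bond; N1 bears the formal plus charge, and N4, at the end of the chain, bears the formal minus charge. In the other molecule, C9 carries a methyl group and C5 carries a ring of three carbons and two oxygens, and a triple bond joins C5 to C9. On the right, C7 is joined to C5 and N4 is joined to C9, and the atoms C7, N1, N4, C9 and C5 close into a ring. That drawn ring has five members, and its two nitrogens stand next to each other. C7-N1 drops to a single bond, C5 and C9 keep a double bond between them, and the right side carries no formal charges. The methyl group stays on C9, the ring with the two oxygens stays on C5, and the other methyl group stays on C7. The step drawn here, read from left to right, is a 1,3-dipolar cycloaddition of a diazo compound to an alkyne.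

The drawing stops there: it gives atoms and bonds and holds no energy. A sceptic asks what any number is to mean. In what comes next, energies are given in electronic energy at B3LYP-D3(BJ)/def2-SVP in the gas phase and a barrier is counted from the complex of the two partners, unless something else is named. Also, the bond orders are of Wiberg's kind, in the IAO basis.

Take the two pairs that the new bonds join, C7 with C5 and N4 with C9. Where do they stand near the opening of the stretch? At 2% of the stretch of the path in which the bonds change, the electronic energy at B3LYP-D3(BJ)/def2-SVP in the gas phase is 11.3 kcal/mol above the complex of the two partners, with C7-C5 at 2.63 Å (bond order 0.06), N4-C9 at 2.68 Å (0.05).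

Where does the transition state lie? The transition state comes at 31% of the stretch of the path in which the bonds change. How high is that saddle point? The calculation gives a 17.3 kcal/mol barrier at B3LYP-D3(BJ)/def2-SVP in the gas phase, in electronic energy, above the complex of the two partners. Beside it stands an 18.0 kcal/mol barrier at ωB97M-V/def2-TZVP//B3LYP-D3(BJ)/def2-SVP in the gas phase, in electronic energy, above the complex of the two partners.

How far have the bond changes come at that saddle point? Judged by how far the bond changes have come at the transition state, 24% on average (under 40% early, over 60% late), the transition state is early; the per cent of the stretch says where it lies on the way, which is another measure. The path runs in one stage.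

Beyond the saddle point, what has become of C7-C5 and N4-C9? At 73% of the stretch of the path in which the bonds change, the electronic energy at B3LYP-D3(BJ)/def2-SVP in the gas phase is 11.3 kcal/mol below the complex of the two partners, with C7-C5 at 1.73 Å (bond order 0.85), N4-C9 at 1.92 Å (0.72). The path goes on beyond the point at 73% of that stretch: the energy there is still 39.1 kcal/mol above the minimum at the product end of the path. The step as a whole comes out with a reaction energy of -50.4 kcal/mol at B3LYP-D3(BJ)/def2-SVP in the gas phase, in electronic energy, between the minima at the two ends of the path.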